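Which bonds have to be made here, and which have to be undone? Read them off the labelled reaction: `FC(F)(F)[C:4](CCCC/[CH:6]=[CH:5]/[CH:8]=[CH2:9])=[CH2:2]>>FC(F)(F)[C@@:4]12CCCC[C@H:6]1[CH:5]=[CH:8][CH2:9][CH2:2]2`. The step drawn here, read from left to right, is an intramolecular Diels-Alder reaction.

Two bonds have to be made, C9-C2 and C6-C4. Does anything break outright? No: no atom leaves the molecule, and the remaining changes are changes of bond order. C5-C8, a single bond in the reactant, rises to a double bond. C8-C9 drops to a single bond, and so do C5-C6 and C2-C4.

What are you looking at in the reactant? It is one open chain with both reacting units on it. At one end stands the diene, the four carbons C6, C5, C8 and C9, with double bonds at C5-C6 and C8-C9 and the single bond C5-C8 between them. C9 is a methylene end with no substituent. C5 and C8 carry one hydrogen each, and C6 carries one hydrogen and the tether. At the other end stands the alkene C2-C4. C2 is a methylene end, and C4 carries no hydrogen: it bears the trifluoromethyl group and the tether. And what is the tether? It is an unbranched run of four methylene groups linking C4 to C6.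

What is new in the product? It has two six-membered rings that share one bond. That shared bond is the new C6-C4, and the other new bond, C9-C2, joins two methylene groups. C4 is now a quaternary stereocentre bearing the trifluoromethyl group, and C6 is a stereocentre bearing one hydrogen. The one double bond left is C5-C8.

In this class one molecule passes through the saddle point; level, geometries and harmonic frequencies: B3LYP-D3(BJ)/def2-SVP, gas phase; both barriers count from the reactant at its lowest located minimum. The energy that vibrations keep at absolute zero, the zero-point energy, differs between starting point and saddle point: that difference is added. This reaction's barrier: 23.5 kcal/mol in electronic energy, 24.8 kcal/mol with zero-point energy; the correction is +1.3 kcal/mol. 338 reactions counted for the class: a median correction of +0.8 kcal/mol, four in five between +0.4 kcal/mol and +1.1 kcal/mol. Adding 0.8 kcal/mol to the electronic barrier of each of these reactions gave the one with zero-point energy to within 0.4 kcal/mol in at least four cases in five: the margin to keep. This reaction's own sum, 24.3 kcal/mol, misses the computed 24.8 kcal/mol by 0.5 kcal/mol: outside the margin.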